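Question: how far does the barrier of this step differ between two kinds of calculation on one set of geometries, does the step go with its class, and what is to be allowed for on a next step of that class?

In `C[C:5](=[C:2](N)[NH2:8])[CH:9](C)[CH3:6]>>[H]/[N:8]=[C:2](N)/[C:5](C)=[CH:9]\C.[CH4:6]`, C6-H8 has to form, and N8-H8 and C9-C6 have to break. Sorted by what happens to the bonds, this step stands with steps that start from one molecule, from a public data set, recomputed alike, in which likewise a carbon-hydrogen bond forms, a carbon-carbon bond breaks, a hydrogen-nitrogen bond breaks, a carbon-carbon single bond becomes a double bond, a carbon-nitrogen single bond becomes a double bond and a carbon-carbon double bond becomes a single bond. Membership goes by the changing bonds and by which of them share an atom, not by what else the molecule bears; the largest member has 9 non-hydrogen atoms.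

The reactant `C[C:5](=[C:2](N)[NH2:8])[CH:9](C)[CH3:6]` is an open-chain alkene with its double bond between C2 and C5. C2 bears two amino groups, and H8 is one of the two hydrogens on the nitrogen N8. C5 bears a methyl group and C9. C9 is a saturated carbon with one hydrogen and two methyl groups, and C6 is the carbon of one of these. At the saddle point the reacting atoms form a ring of six atoms: H8, N8, C2, C5, C9 and C6. C6 ends as the carbon of methane `C`, with the former H8 as its fourth hydrogen. On the way to the other product, `[H]/[N:8]=[C:2](N)/[C:5](C)=[CH:9]\C`, C2-N8 rises to a double bond, C2-C5 drops to a single bond and C9-C5 rises to a double bond; N8 now bears one hydrogen, and C9 one hydrogen and one methyl group.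

Geometries from B3LYP-D3(BJ)/def2-SVP; on them electronic energies in the gas phase, barriers from the minimum at the reactant end of the path. The barrier of this step: 64.8 kcal/mol at M06-2X/def2-TZVP; 65.1 kcal/mol at ωB97M-V/def2-TZVP; the move, +0.3 kcal/mol. In its class, 30 steps computed alike, the same change comes to +0.4 kcal/mol in the median and to between -0.7 kcal/mol and +1.2 kcal/mol in eight of ten: this step lies inside that span. A small median move, +0.4 kcal/mol: the allowance is what to mind; for a next step computed alike expect the barrier at ωB97M-V/def2-TZVP within 1.1 kcal/mol of its barrier at M06-2X/def2-TZVP plus the class's median: it held in eight of ten or more of these steps. Left as it stands, this step's 64.8 kcal/mol at M06-2X/def2-TZVP lies 0.3 kcal/mol from its barrier at ωB97M-V/def2-TZVP; adding the median gives 65.2 kcal/mol and leaves 0.1 kcal/mol: within the allowance. This step is itself among the 30 steps counted.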